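Question: for the step `COC1C[N:5]([CH3:6])C1>>COC1C[NH+:5]([CH2-:6])C1`, how high is the barrier, how long are the two changing bonds at the transition state, and where on the path does the transition state lie?

On seeing the structures, the forecaster thought of a hydrogen shift between two bonded neighbours. In the reactant `COC1C[N:5]([CH3:6])C1` the methyl carbon C6 is bonded to the ring nitrogen N5 and carries H6. C6-H6 breaks and N5-H6 forms, and no other bond changes. The product `[CH2-:6][NH+:5]1CC(OC)C1` is drawn with a positive formal charge on N5 and a negative formal charge on C6. The reacting atoms N5, C6 and H6 form a ring of three atoms at the transition state.

The forecaster reasoned that separated charges would find no support from a surrounding medium, so that the product should lie high above the neutral amine. It reasoned that the bridging hydrogen would sit at an acute angle with poor overlap. The forecaster argued that C6 would have to build up a lone pair with nitrogen as its only neighbour, and that the bond giving up the hydrogen should offer little polarization to help. The four-membered ring and the methoxy group were expected to lie too remote from H6 to ease the climb. From the high-lying product the forecaster concluded that the transition state should look like the product, with the bond to carbon stretched and the bond to nitrogen already short. The barrier was expected to be the energy of the product plus an extra cost for the three-centre arrangement.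

Now the geometry. The calculation starts with C6-H6 at 1.10 Å at the reactant end of the path and ends with N5-H6 at 1.02 Å at the product end of the path. At the saddle point it gives lengths of 1.14 Å for N5-H6 and 1.44 Å for C6-H6 at the transition state. For what comes next, charges are IAO charges and bond orders are Wiberg bond orders in the IAO basis, at B3LYP-D3(BJ)/def2-SVP. The calculation finds a bond order of 0.55 for N5-H6 at the transition state and a bond order of 0.33 for C6-H6. On the whole, on average the two forming and breaking bonds stand at 64% of their change in bond order. The carbon that is drawn as a carbanion in the product is the atom to ask about next. The calculation assigns a charge of -0.27 e on C6 at the reactant end of the path and then a charge of -0.59 e on C6 at the transition state. As for the course of the change, the path has a single stage.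

The energies come next, and for them the level is ωB97M-V/def2-TZVP//B3LYP-D3(BJ)/def2-SVP in the gas phase and the energies are given in electronic energy, unless something else is named; a barrier is counted from the minimum at the reactant end of the path. The calculation gives a reaction energy of 58.6 kcal/mol in electronic energy between the minima at the two ends of the path at ωB97M-V/def2-TZVP//B3LYP-D3(BJ)/def2-SVP in the gas phase. The climb to the saddle point comes out as a barrier of 80.1 kcal/mol in electronic energy above the minimum at the reactant end of the path at ωB97M-V/def2-TZVP//B3LYP-D3(BJ)/def2-SVP in the gas phase.

The verdicts go guess by guess. On the place of the saddle point: the blind forecast that the transition state would be late holds: the transition state is late. On the bond to nitrogen: the blind forecast of 1.26 Å for N5-H6 at the transition state came out 0.12 Å too long, which counts as a hit. On the bond to carbon: the forecast of 1.38 Å for C6-H6 came out 0.06 Å too short, which counts as a hit. On the energy: the blind forecast of 77.0 kcal/mol for the barrier in electronic energy above the minimum at the reactant end of the path at ωB97M-V/def2-TZVP//B3LYP-D3(BJ)/def2-SVP in the gas phase came out 3.1 kcal/mol too low.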